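Student: In `[cH:5]1c(-c2ccc(OC)c(c2)F)c(c(n(CCC(C)C)[cH:1]1)=O)C#N.[CH3:8]>>C1(C(C#N)=C(c2cc(F)c(cc2)OC)[CH:5][C@H:1]([CH3:8])N1CCC(C)C)=O`, how large is the barrier, and how long is the new bond at the saddle point?

Tutor: Begin with the groups around the reacting atoms. C1 carries one hydrogen and sits next to the ring nitrogen, which bears the isopentyl chain. C5 also carries one hydrogen, and its other ring neighbour bears the fluorinated aryl group. The next ring carbon bears the cyano group, and the ring carbonyl group follows it. C8 is the carbon of the methyl radical. The new bond C1-C8 forms, and C1-C5 becomes a single bond.

As drawn, the step is an attack of a small carbon radical on a carbon of a six-membered aromatic ring.

The forecaster reasoned that the unpaired electron on C5 would spread over the remaining double bond and into the aryl ring, but it was mistaken about that ring, which sits on the middle carbon of the allyl radical, whereas the electron spreads to the cyano-bearing end. It expected the step to release energy. The forecaster judged that the cyano and carbonyl groups would favour attack at C1. It thought that the hydrogen on C1 and the turned-away chain would leave the approach open. The forecaster reasoned that the ring would resist losing its delocalisation, and that this would keep the barrier above zero. A low barrier in such a step should mean an early transition state with a long forming bond.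

Now the saddle point. The calculation returns C1-C8 at 2.26 Å at the saddle point, beside C5-C1 of length 1.38 Å in the transition state.

The forecast of 2.30 Å for C1-C8 lay 0.04 Å too long.

On the two sides of the step, the optimised structures carry C5-C1 at 1.35 Å at the path's reactant end and C5-C1 at 1.48 Å at the product end, beside a C1-C8 length of 1.54 Å at the path's product end.

For the energies, barriers count from the separated molecules, as gas-phase electronic energy.

The origin of the energies and geometries is the neural network potential OrbMol v2.

The climb for this addition comes out as a 5.5 kcal/mol barrier. The path began from one starting conformer.

The blind guess of 6.0 kcal/mol for the barrier lay 0.5 kcal/mol too high.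

As for the product, the step carries a -26.8 kcal/mol reaction energy between the isolated, relaxed molecules of both sides. The potential was built to copy ωB97M-V with def2-TZVPD. A shift fitted to DFT on steps of this kind raised the energy of the separated reactants by four tenths of a kcal/mol.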